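Let us begin with the bonds that have to change, and here they are in `CC(=O)O[C:3]1=[CH:8][C@H:5](C)[S:1](=O)(=O)[CH2:6]1>>CC(=O)O[C:3](/[CH:8]=[CH:5]\C)=[CH2:6].O=[S:1]=O`. C5-S1 breaks and C6-S1 breaks: those are the two bonds that are lost. What is made? Nothing new joins two atoms that were apart. Three bonds among the carbons change their order: C5-C8 rises to a double bond, C3-C6 rises to a double bond, and C8-C3 drops to a single bond.

Now read the structures with me. The ring as drawn has five atoms: S1, C5, C8, C3 and C6. C3 carries the acetoxy group, C5 carries the methyl group, and S1 carries two oxygens and leaves with them. Follow the carbon chain of the organic product and you pass C6, C3, C8, C5 and then the methyl group.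

The step drawn here, read from left to right, is a cheletropic loss of sulfur dioxide from a 3-sulfolene to a diene.

What do you want to ask of this step? How high is its barrier, and how much does that number differ from one level to another? The saddle point and the minima on both sides were optimised at B3LYP-D3(BJ)/def2-SVP. Every other level you meet today is a single point on those geometries.

Unless something else is named, an energy here is an electronic energy at B3LYP-D3(BJ)/def2-SVP in the gas phase, and a barrier is counted from the reactant at its lowest located minimum. Where do we stand at the geometry's own level? The calculation gives a barrier in electronic energy above the reactant at its lowest located minimum at B3LYP-D3(BJ)/def2-SVP in the gas phase that comes to 22.9 kcal/mol.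

Now take the other levels in turn. The first single point yields a barrier in electronic energy above the reactant at its lowest located minimum at B3LYP/6-31G(d)//B3LYP-D3(BJ)/def2-SVP in the gas phase that comes to 25.6 kcal/mol. What comes next? Here you meet a barrier in electronic energy above the reactant at its lowest located minimum at PBE0-D3(BJ)/def2-SVP//B3LYP-D3(BJ)/def2-SVP in the gas phase that comes to 30.8 kcal/mol. The last single point returns a barrier in electronic energy above the reactant at its lowest located minimum at ωB97X-D/def2-SVP//B3LYP-D3(BJ)/def2-SVP in the gas phase that comes to 32.1 kcal/mol.

Now look at the other end of the step, the two products apart from each other. What reaction energy goes with each level? Start again from the geometry's own level. There you find a 9.6 kcal/mol reaction energy in electronic energy between the separate, relaxed molecules of the two sides at B3LYP-D3(BJ)/def2-SVP in the gas phase. The first single point brings a 6.4 kcal/mol reaction energy in electronic energy between the separate, relaxed molecules of the two sides at B3LYP/6-31G(d)//B3LYP-D3(BJ)/def2-SVP in the gas phase. Next stands a 20.9 kcal/mol reaction energy in electronic energy between the separate, relaxed molecules of the two sides at PBE0-D3(BJ)/def2-SVP//B3LYP-D3(BJ)/def2-SVP in the gas phase. The last single point gives a 14.0 kcal/mol reaction energy in electronic energy between the separate, relaxed molecules of the two sides at ωB97X-D/def2-SVP//B3LYP-D3(BJ)/def2-SVP in the gas phase.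

Back to the barrier, then, and this time you set each single point against the geometry's own level. How big is the shift in each case? Take them in the same order as before.

Going from B3LYP-D3(BJ)/def2-SVP to B3LYP/6-31G(d)//B3LYP-D3(BJ)/def2-SVP, in electronic energy in the gas phase, raises the barrier, counted from the reactant at its lowest located minimum, by 2.7 kcal/mol. And the next one? Going from B3LYP-D3(BJ)/def2-SVP to PBE0-D3(BJ)/def2-SVP//B3LYP-D3(BJ)/def2-SVP, in electronic energy in the gas phase, raises the barrier, counted from the reactant at its lowest located minimum, by 7.9 kcal/mol. That leaves the last. Going from B3LYP-D3(BJ)/def2-SVP to ωB97X-D/def2-SVP//B3LYP-D3(BJ)/def2-SVP, in electronic energy in the gas phase, raises the barrier, counted from the reactant at its lowest located minimum, by 9.2 kcal/mol.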